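In the step `[H]/[N:6]=[C:7](\C)[CH:4]([NH:1]C)[CH2:9]C>>C[C:7]([NH2:6])(/[CH:4]=[N:1]/C)[CH2:9]C`, the neighbouring carbons C7 and C4 of the reactant each carry a nitrogen: C7 bears a methyl group and is doubly bonded to N6, and C4 bears a hydrogen, N1 and an ethyl group attached through its methylene carbon C9. By its class are meant the steps of two public data sets, computed anew, that share its pattern of bonds formed, broken and changed in order between the same elements. N6 is the nitrogen of an imine and carries one hydrogen, drawn on the same side of the double bond as the methyl group of C7. N1 is a secondary amine nitrogen with a methyl group and the hydrogen H1. Reactant and product are isomers, and neither structure carries a formal charge. Between the reacting atoms two bonds form and two break, and two further bonds change their drawn order. The ethyl group passes from one carbon to its neighbour: C9-C4 breaks and C7-C9 forms, and C9 keeps its methyl group and its two hydrogens. H1 passes from one nitrogen to the other: N1-H1 breaks and N6-H1 forms. In the same step C4-N1 rises to a double bond and C7-N6 drops to a single bond. At the saddle point the reacting atoms form a ring of six atoms, running through N1, H1, N6, C7, C9 and C4 and back to N1. In the product `C[CH2:9][C:7](C)([NH2:6])/[CH:4]=[N:1]/C`, C7 is a quaternary carbon bearing the methyl group, the ethyl group, C4 and an amino group built on N6 with the former H1 as its second hydrogen; C4 now bears its hydrogen and a double bond to N1, and the methyl group of N1 is drawn on the opposite side of that double bond from C7.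
Both barriers are electronic energies in the gas phase, counted from the minimum at the reactant end of the path, on geometries from B3LYP-D3(BJ)/def2-SVP. From M06-2X/def2-TZVP to ωB97M-V/def2-TZVP this step's barrier goes from 57.1 kcal/mol to 58.2 kcal/mol: by +1.1 kcal/mol. Among the 42 steps of its class computed alike the median move is +0.7 kcal/mol; between -0.6 kcal/mol and +1.6 kcal/mol lie eight of ten: this step lies inside that span. What to allow for on a next step of this class computed alike: 1.3 kcal/mol around the barrier at M06-2X/def2-TZVP with the class's median added, as in eight of ten or more of these steps. For this step the sum is 57.8 kcal/mol and the barrier at ωB97M-V/def2-TZVP 58.2 kcal/mol: 0.4 kcal/mol apart, within the allowance; taken as it is, the barrier at M06-2X/def2-TZVP misses that at ωB97M-V/def2-TZVP by 1.1 kcal/mol; this step is itself among the 42 steps counted.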